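In `C[c:5]1[n:7][n:1][cH:4][n:9][n:10]1.CC(C)(C)[CH:6]=[CH2:3]>>CC(C)(C)[C@H:6]1[C@:5]2(C)[N:7]=[N:1][C@@H:4]([N:9]=[N:10]2)[CH2:3]1`, the ring carbon C5 carries a methyl group and the ring carbon C4 carries a hydrogen, and each of them sits between two ring nitrogens. On the alkene, C6 bears a tert-butyl group and C3 is a methylene end. C5-C6 and C4-C3 form, and C6-C3 drops to a single bond. N7-N1 rises to a double bond, and N10-N9 rises to a double bond. The step drawn here, read from left to right, is a Diels-Alder reaction of an azine with an alkene.

The forecaster reasoned that the low-lying empty orbital of the ring would govern the step through its contact with the filled orbital of the alkene. It reasoned that an alkene with only an alkyl group should be a weak donor to that orbital. The forecaster expected the methyl group and the tert-butyl group on adjacent carbons to put the barrier above that of an alkene without such a group. The forecaster thought that trading two pi bonds for two sigma bonds should release energy. It expected the quaternary C5 next to the tert-butyl carbon in a bicycle to take back part of that release.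

The first question is how high the saddle point lies. Unless something else is named, an energy here is an electronic energy at ωB97M-V/def2-TZVP on geometries from B3LYP-D3(BJ)/def2-SVP in the gas phase, and a barrier is counted from the separated molecules. The calculation gives a barrier of 18.4 kcal/mol in electronic energy above the separated molecules at ωB97M-V/def2-TZVP//B3LYP-D3(BJ)/def2-SVP in the gas phase. The blind forecast of 24.0 kcal/mol for the barrier in electronic energy above the separated molecules at ωB97M-V/def2-TZVP//B3LYP-D3(BJ)/def2-SVP in the gas phase was 5.6 kcal/mol too high.

With zero-point energy included, the saddle point stands at a barrier of 20.8 kcal/mol in electronic energy with zero-point energy above the separated molecules at ωB97M-V/def2-TZVP//B3LYP-D3(BJ)/def2-SVP in the gas phase. As an enthalpy, the climb comes out as a barrier of 19.6 kcal/mol in enthalpy above the separated molecules at ωB97M-V/def2-TZVP//B3LYP-D3(BJ)/def2-SVP in the gas phase. Free energy is the next kind, with a barrier of 36.7 kcal/mol in free energy (harmonic, 1 atm) above the separated molecules at ωB97M-V/def2-TZVP//B3LYP-D3(BJ)/def2-SVP in the gas phase. Going from electronic energy to free energy (harmonic, 1 atm) at B3LYP-D3(BJ)/def2-SVP in the gas phase raises the barrier, counted from the separated molecules, by 18.3 kcal/mol.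

The treatment of low modes after Grimme places the entropy of each vibration between that of a harmonic oscillator and that of a free rotor, closer to the rotor the softer the vibration, and it keeps zero-point energy and enthalpy harmonic. This treatment yields a barrier of 36.0 kcal/mol in free energy (low modes after Grimme, 1 atm) above the separated molecules at ωB97M-V/def2-TZVP//B3LYP-D3(BJ)/def2-SVP in the gas phase. The molar standard state comes with a barrier of 34.8 kcal/mol in free energy (harmonic, 1 M) above the separated molecules at ωB97M-V/def2-TZVP//B3LYP-D3(BJ)/def2-SVP in the gas phase. Combining both choices leaves a barrier of 34.1 kcal/mol in free energy (low modes after Grimme, 1 M) above the separated molecules at ωB97M-V/def2-TZVP//B3LYP-D3(BJ)/def2-SVP in the gas phase.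

The remaining question is where the step leads. The step has a reaction energy of -22.2 kcal/mol in electronic energy between the separate, relaxed molecules of the two sides at ωB97M-V/def2-TZVP//B3LYP-D3(BJ)/def2-SVP in the gas phase. The blind forecast of -23.0 kcal/mol for the reaction energy in electronic energy between the separate, relaxed molecules of the two sides at ωB97M-V/def2-TZVP//B3LYP-D3(BJ)/def2-SVP in the gas phase was 0.8 kcal/mol too low, which counts as a hit. The path shows a reaction energy of -17.0 kcal/mol in electronic energy between the minima at the two ends of the path at ωB97M-V/def2-TZVP//B3LYP-D3(BJ)/def2-SVP in the gas phase. The geometry method gives a reaction energy of -11.5 kcal/mol in electronic energy between the minima at the two ends of the path at B3LYP-D3(BJ)/def2-SVP in the gas phase.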